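`C/[N+:4]([O-:2])=[CH:9]/c1cccc(C#N)c1.[CH:3]#[CH:1]`

Student: What happens to the bonds in this reaction, from one side of the arrow to the other?

Tutor: Begin with the ring of five atoms in which the bonds change: C9, N4, O2, C1 and C3. Here is the reaction as drawn, with those atoms labelled: `C/[N+:4]([O-:2])=[CH:9]/c1cccc(C#N)c1.[CH:3]#[CH:1]>>C[N:4]1[O:2][CH:1]=[CH:3][C@@H:9]1c1cccc(C#N)c1`. The step drawn here, read from left to right, is a 1,3-dipolar cycloaddition of a nitrone to an alkyne.

Read the left side atom by atom. In the nitrone, C9 carries one hydrogen and an aromatic ring with a cyano group, and a double bond joins it to N4. N4 carries a methyl group and a formal positive charge, and it is bonded to O2, which carries a formal negative charge. So C9, N4 and O2 form a chain of three atoms. In the alkyne, C3 and C1 are the two carbons of a triple bond, and each carries one hydrogen.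

Now read the right side. Two bonds must form to close the ring: C9-C3 and O2-C1. The drawing has C9-N4 as double on the left and single on the right, and C3-C1 as triple on the left and double on the right. The ring on the right runs from N4 through O2, C1, C3 and C9 back to N4. The methyl group is still on N4, the aromatic ring is still on C9, and C9 is now a stereocentre. The formal charges are gone from the drawing.

Throughout, energies are given in electronic energy at B3LYP-D3(BJ)/def2-SVP in the gas phase and a barrier is counted from the complex of the two partners, unless something else is named. For the bonds, the bond orders are of Wiberg's kind, in the IAO basis.

What distances separate C9 from C3 and O2 from C1 on the climb? The point at 26% of the stretch of the path in which the bonds change has an electronic energy at B3LYP-D3(BJ)/def2-SVP in the gas phase of 15.7 kcal/mol above the complex of the two partners, with 2.37 Å for C9-C3 (bond order 0.18), 2.20 Å for O2-C1 (0.19).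

Where does the transition state lie? The transition state is reached at 40% of the stretch of the path in which the bonds change.

How high does the path stand there? The calculation gives a barrier that comes to 18.2 kcal/mol above the complex of the two partners, in electronic energy at B3LYP-D3(BJ)/def2-SVP in the gas phase. Beside it stands a barrier that comes to 20.4 kcal/mol above the complex of the two partners, in electronic energy at ωB97M-V/def2-TZVP//B3LYP-D3(BJ)/def2-SVP in the gas phase.

How far have the two forming bonds changed at that place? The two forming bonds have made 33% of their change in bond order at the transition state, on average: by that measure (under 40% early, over 60% late) it is early; where it lies on the way, in per cent of the stretch, is another measure. Along the path the bonds change in one stage.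

What do C9-C3 and O2-C1 look like beyond the transition state? The point at 98% of the stretch of the path in which the bonds change has an electronic energy at B3LYP-D3(BJ)/def2-SVP in the gas phase of 30.8 kcal/mol below the complex of the two partners, with 1.59 Å for C9-C3 (bond order 0.94), 1.44 Å for O2-C1 (1.00). The path goes on beyond the point at 98% of that stretch: the energy there is still 7.4 kcal/mol above the minimum at the product end of the path. The step shows a -38.2 kcal/mol reaction energy between the minima at the two ends of the path, in electronic energy at B3LYP-D3(BJ)/def2-SVP in the gas phase.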